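Two methyl groups and a phenyl ring carrying a nitro group sit on or next to the reacting atoms of `C[N-:3][N+:7]#[C:1]c1ccc([N+](=O)[O-])cc1.C[C:6]#[CH:4]>>C[n:3]1[n:7][c:1](-c2ccc([N+](=O)[O-])cc2)[cH:4][c:6]1C`. As drawn, from left to right, this step is a 1,3-dipolar cycloaddition of a nitrile imine to an alkyne. On the left, N3 carries a methyl group and a formal negative charge, N7 carries a formal positive charge and no substituent, and C1 carries the phenyl ring, with the nitro group para to the point of attachment. In the alkyne, C6 carries the other methyl group and C4 carries a hydrogen. Two bonds form, C1-C4 and N3-C6, and the drawn product is a five-membered ring of N3, N7, C1, C4 and C6. N3 and C6 are neighbours in that ring, so the two methyl groups stand on adjacent atoms.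

The saddle point, where the reacting atoms form a ring of five atoms, and the minima on both sides were optimised at B3LYP-D3(BJ)/def2-SVP in the gas phase. Every other level in this discussion is a single point on those geometries. Three questions stay open. How high is the saddle point above the starting molecules? How much energy lies between the two sides of the arrow? How far do those two numbers differ from level to level?

Unless the sentence names something else, read every energy as electronic energy at B3LYP-D3(BJ)/def2-SVP in the gas phase and every barrier as measured from the separated molecules. For the barrier, the calculation has a 4.4 kcal/mol barrier at B3LYP-D3(BJ)/def2-SVP in the gas phase, in electronic energy, above the separated molecules. Between the two sides of the step lies a -113.4 kcal/mol reaction energy at B3LYP-D3(BJ)/def2-SVP in the gas phase, in electronic energy, between the separate, relaxed molecules of the two sides.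

Three single points come next, one level at a time. The first swaps the basis set alone, and it yields a 2.8 kcal/mol barrier at B3LYP-D3(BJ)/6-31G(d)//B3LYP-D3(BJ)/def2-SVP in the gas phase, in electronic energy, above the separated molecules. From B3LYP-D3(BJ)/def2-SVP to B3LYP-D3(BJ)/6-31G(d)//B3LYP-D3(BJ)/def2-SVP the barrier, counted from the separated molecules, falls by 1.6 kcal/mol; both barriers are in electronic energy in the gas phase. For the two sides of the step, this single point yields a -114.2 kcal/mol reaction energy at B3LYP-D3(BJ)/6-31G(d)//B3LYP-D3(BJ)/def2-SVP in the gas phase, in electronic energy, between the separate, relaxed molecules of the two sides.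

The second returns to the basis set of the geometry's own level and swaps the functional, and it yields a 6.7 kcal/mol barrier at ωB97X-D/def2-SVP//B3LYP-D3(BJ)/def2-SVP in the gas phase, in electronic energy, above the separated molecules. From B3LYP-D3(BJ)/def2-SVP to ωB97X-D/def2-SVP//B3LYP-D3(BJ)/def2-SVP the barrier, counted from the separated molecules, rises by 2.3 kcal/mol; both barriers are in electronic energy in the gas phase. For the two sides of the step, this single point yields a -123.8 kcal/mol reaction energy at ωB97X-D/def2-SVP//B3LYP-D3(BJ)/def2-SVP in the gas phase, in electronic energy, between the separate, relaxed molecules of the two sides.

The third keeps that functional and takes another basis set, and it yields a 7.3 kcal/mol barrier at ωB97X-D/6-311+G(d,p)//B3LYP-D3(BJ)/def2-SVP in the gas phase, in electronic energy, above the separated molecules. From B3LYP-D3(BJ)/def2-SVP to ωB97X-D/6-311+G(d,p)//B3LYP-D3(BJ)/def2-SVP the barrier, counted from the separated molecules, rises by 2.9 kcal/mol; both barriers are in electronic energy in the gas phase. For the two sides of the step, this last single point yields a -117.0 kcal/mol reaction energy at ωB97X-D/6-311+G(d,p)//B3LYP-D3(BJ)/def2-SVP in the gas phase, in electronic energy, between the separate, relaxed molecules of the two sides.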